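Student: how do I tell how high the barrier of a hydrogen shift like this one is, and where its transition state sits?

Take this as the problem. The reaction is `O=[C:3]=[CH:5][CH:7](O)O>>O=[CH:3][CH:5]=[C:7](O)O`. How high is the barrier above the reactant, and is the transition state early or late? The answer is wanted in the following convention. Bond orders (Wiberg, IAO basis) and IAO charges are ours, at B3LYP-D3(BJ)/def2-SVP on the geometries of the RGD1 data set. The saddle point and the energies are that set's own: electronic energies at B3LYP-D3/TZVP in the gas phase, each side as the set optimised it. The set assigned the saddle point to this reaction with a trained classifier, and it reports no path followed from it at a DFT level. In the set the step runs the other way round, from the side told here as the product; the barrier at the set's level is counted from the set's own energies of the saddle point and of the side told here as the reactant.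

Now the solution, beginning with the drawn structures. In the reactant, H7 sits on C7, the carbon that carries the two hydroxyl groups. C7 is singly bonded to C5, and C5 is doubly bonded to C3, the carbon that also holds the doubly bonded oxygen. In the product, the former H7 sits on C3. So C7-H7 breaks and C3-H7 forms. C3-C5 drops to a single bond, and C7-C5 rises to a double bond. The reacting atoms H7, C7, C5 and C3 form a ring of four atoms at the transition state.

Where does H7 stand between its two carbons at the saddle point? The optimised structure has C7-H7 at 1.60 Å and C3-H7 at 1.36 Å at the transition state. How much of their change in bond order have these bonds made? On each bond in turn: C7-H7 stands at 66% of its change in bond order, and C3-H7 stands at 56% of its change in bond order. For the pair, the two forming and breaking bonds have made 61% of their change in bond order on average. What kind of transition state is this? In the calculation, the saddle point is late.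

How high is the climb? The computed result is a 50.1 kcal/mol barrier above the reactant. How do the two sides compare in energy? The step has a reaction energy of -1.3 kcal/mol. The way back has a reverse barrier above the product that comes to 51.4 kcal/mol.

The answer: a barrier of 50.1 kcal/mol above the reactant at B3LYP-D3/TZVP; a late transition state.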